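The forecaster thought first of the central carbon of the ketene and judged it strongly electrophilic. The reaction under discussion is `FC(F)(F)[C:9]([CH:10]=[C:6]=[O:5])=[O:2].C1CC([CH:8]=[O:1])C1>>FC(F)(F)[C:9]1=[CH:10][C:6](=[O:5])[O:1][C@H:8](C2CCC2)[O:2]1`. As drawn, from left to right, this step is a [4+2] cycloaddition of an alpha-oxoketene with a carbonyl compound to a 1,3-dioxin-4-one. Partner A is `[O:5]=[C:6]=[CH:10][C:9](=[O:2])C(F)(F)F`, which bears O2, O5, C6, C9 and C10, and partner B is `[O:1]=[CH:8]C1CCC1`, which bears O1 and C8.

Read from the drawing, two bonds form, O2-C8 and C6-O1. The ketone oxygen O2 of partner A joins the aldehyde carbon C8 of partner B, and the aldehyde oxygen O1 joins the ketene carbon C6. Along the chain of partner A, C9-C10 rises to a double bond, while O2-C9 and C10-C6 each drop to a single bond. In partner B, C8-O1 drops to a single bond. The trifluoromethyl group stands on C9 and the cyclobutyl ring on C8. The drawn product is a six-membered ring that holds two oxygen atoms and carries a third as a carbonyl oxygen.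

From these structures the forecaster reasoned that the trifluoromethyl group would pull electron density out of the ketene through the conjugated carbonyl. That pull should make C6 even more eager to accept a lone pair. The aldehyde oxygen O1 was thought to be a modest nucleophile. The forecaster judged the ketone oxygen O2 an even weaker one and thought C8 only moderately electrophilic. The forecaster concluded that C6-O1 should be the tight contact at the transition state and that O2-C8 should stay a distant one. The forecaster reasoned that the trifluoromethyl activation should bring the barrier down. The forecaster also argued that both partners were reactive and that the step should release much energy in forming two strong sigma bonds. It concluded that the transition state should lie early on the path.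

The account of the calculation takes the quantities in turn, starting from the separated partners and ending at the saddle point. The frontier orbitals of the two partners open it. Partner B has the HOMO of partner B at -6.9 eV at B3LYP-D3(BJ)/def2-SVP, and partner A has the LUMO of partner A at -2.3 eV at B3LYP-D3(BJ)/def2-SVP. The opposite pairing sets the HOMO of partner A at -7.9 eV at B3LYP-D3(BJ)/def2-SVP beside the LUMO of partner B at -0.7 eV at B3LYP-D3(BJ)/def2-SVP. The gap from the HOMO of partner B to the LUMO of partner A at B3LYP-D3(BJ)/def2-SVP, 4.6 eV, is smaller than the gap from the HOMO of partner A to the LUMO of partner B at B3LYP-D3(BJ)/def2-SVP, 7.2 eV.

The next question is how high the step climbs. Unless something else is named, an energy here is an electronic energy at ωB97M-V/def2-TZVP on geometries from B3LYP-D3(BJ)/def2-SVP in the gas phase, and a barrier is counted from the separated molecules. The saddle point comes out with a barrier in electronic energy above the complex of the two partners at ωB97M-V/def2-TZVP//B3LYP-D3(BJ)/def2-SVP in the gas phase that comes to 7.4 kcal/mol. The calculation also holds a barrier in electronic energy above the separated molecules at M06-2X/def2-TZVP//B3LYP-D3(BJ)/def2-SVP in the gas phase that comes to 2.6 kcal/mol. Last stands a barrier in electronic energy above the separated molecules at ωB97M-V/def2-TZVP//B3LYP-D3(BJ)/def2-SVP in the gas phase that comes to 1.7 kcal/mol. The blind forecast of 10.0 kcal/mol for the barrier in electronic energy above the separated molecules at ωB97M-V/def2-TZVP//B3LYP-D3(BJ)/def2-SVP in the gas phase was 8.3 kcal/mol too high. For the step as a whole, the energy balance is a reaction energy in electronic energy between the separate, relaxed molecules of the two sides at ωB97M-V/def2-TZVP//B3LYP-D3(BJ)/def2-SVP in the gas phase that comes to -30.3 kcal/mol.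

Geometry is the next matter. The optimised saddle point has O2-C8 measuring 2.35 Å at the transition state. The forecast of 2.45 Å for O2-C8 was 0.10 Å too long, which counts as a hit. The second new bond stands in the same structure with C6-O1 measuring 2.01 Å. The forecast of 1.80 Å for C6-O1 was 0.21 Å too short. The product structure has O2-C8 measuring 1.44 Å at the product end of the path and C6-O1 measuring 1.38 Å.

Two further measures describe how the electrons are shared at the saddle point. Bond orders are Wiberg bond orders in the IAO basis and charges are IAO charges, at B3LYP-D3(BJ)/def2-SVP. Charges are taken up here atom by atom, each at both points of the path. On the aldehyde oxygen the calculation has -0.40 e on O1 at the reactant end of the path and -0.37 e on O1 at the transition state. The aldehyde carbon shows 0.28 e on C8 at the reactant end of the path and 0.31 e on C8 at the transition state. The ketene carbon shows 0.53 e on C6 at the reactant end of the path and 0.49 e on C6 at the transition state. The ketone oxygen shows -0.42 e on O2 at the reactant end of the path and -0.43 e on O2 at the transition state. Between the two molecules, partner B has given up 0.14 e of charge at the transition state, and partner A has taken up 0.14 e of charge at the transition state.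

Bond orders close the account. The two new bonds show O2-C8 with a bond order of 0.09 at the transition state and C6-O1 with a bond order of 0.26. The chain of partner A has C9-C10 with a bond order of 1.22, O2-C9 with a bond order of 1.67 and C10-C6 with a bond order of 1.43. Beside these stand C8-O1 with a bond order of 1.72 and O5-C6 with a bond order of 2.05. Set against the two ends of the path, O2-C8 stands at 10% of its change in bond order, and C6-O1 stands at 25% of its change in bond order. The two forming bonds have made 18% of their change in bond order on average, and the calculation assigns the saddle point a synchronicity of 0.58 at the transition state. The blind forecast that the transition state would be early holds: the saddle point is early.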